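`Cl[C:1]#[N+:7][N-:3]c1ccccc1.C[Se][CH:8]=[CH2:4]`

Two bonds have to be made here, C1-C8 and N3-C4, and none has to be broken outright; the reaction as drawn is `Cl[C:1]#[N+:7][N-:3]c1ccccc1.C[Se][CH:8]=[CH2:4]>>C[Se][C@@H:8]1[C:1](Cl)=[N:7][N:3](c2ccccc2)[CH2:4]1`. As drawn, from left to right, this step is a 1,3-dipolar cycloaddition of a nitrile imine to an alkene.

Let us put the two partners on the board and read them atom by atom. On the left we write `Cl[C:1]#[N+:7][N-:3]c1ccccc1`. C1 carries the chlorine and is joined to N7, N7 is joined to N3, and N3 carries the phenyl ring. The drawing puts a formal plus charge on N7 and a formal minus charge on N3. Next to it we write `C[Se][CH:8]=[CH2:4]`. Here C8 carries the selenium with its methyl group and is double-bonded to C4, the methylene end.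

Now we follow the drawing across the arrow. C1 meets C8, and N3 meets C4. The chlorine stays on C1, the phenyl ring stays on N3, and the selenium stays on C8. C8-C4 drops to a single bond. C1-N7 is drawn triple on the left and double on the right. On the right we write `C[Se][C@H:8]1[CH2:4][N:3](c2ccccc2)[N:7]=[C:1]1Cl`, a molecule with a five-membered ring. Going round that ring we pass C1, N7, N3, C4 and C8. The drawing on the right carries no formal charges.

That is what the structures tell us, and for the path we need the conventions on the board. The level is B3LYP-D3(BJ)/def2-SVP in the gas phase and the energies are given in electronic energy, unless something else is named; a barrier is counted from the complex of the two partners. Charges are IAO charges and bond orders are Wiberg bond orders in the IAO basis. The path runs in one stage.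

Where on the path does the transition state lie? The transition state lies at 28% of the stretch of the path in which the bonds change. We look at C1 and C8, and at N3 and C4, at that point. At 28% of the stretch of the path in which the bonds change the electronic energy at B3LYP-D3(BJ)/def2-SVP in the gas phase is 7.7 kcal/mol above the complex of the two partners, with C1-C8 at 2.33 Å (bond order 0.23), N3-C4 at 2.49 Å (0.18).

How far have the two forming bonds come at the transition state? The two forming bonds have made 20% of their change in bond order at the transition state, on average: by that measure (under 40% early, over 60% late) it is early; where it lies on the way, in per cent of the stretch, is another measure.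

How high is the climb to the transition state? We find a barrier in electronic energy above the complex of the two partners at B3LYP-D3(BJ)/def2-SVP in the gas phase that comes to 7.7 kcal/mol. Beside it stands a barrier in electronic energy above the complex of the two partners at ωB97M-V/def2-TZVP//B3LYP-D3(BJ)/def2-SVP in the gas phase that comes to 10.5 kcal/mol.

We go on along the path and keep our eyes on C1, C8, N3 and C4. At 99% of the stretch of the path in which the bonds change the electronic energy at B3LYP-D3(BJ)/def2-SVP in the gas phase is 44.6 kcal/mol below the complex of the two partners, with C1-C8 at 1.55 Å (bond order 0.98), N3-C4 at 1.65 Å (0.89). The point at 99% of that stretch is not the path's end: its energy stands 20.0 kcal/mol above the minimum at the product end of the path. The calculation gives a -64.6 kcal/mol reaction energy in electronic energy between the minima at the two ends of the path at B3LYP-D3(BJ)/def2-SVP in the gas phase.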